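`Cc1cccc([C:5]#[N+:6][S-:9])c1.[CH2:7]=[CH2:2]`

Look at the left-hand molecule. C5 carries a benzene ring with a methyl group meta to it, N6 sits next to C5 with a formal positive charge, and S9 sits next to N6 with a formal negative charge. On the alkene, C7 and C2 carry only hydrogen atoms. Here is the step as drawn: `Cc1cccc([C:5]#[N+:6][S-:9])c1.[CH2:7]=[CH2:2]>>Cc1cccc([C:5]2=[N:6][S:9][CH2:2][CH2:7]2)c1`.

What has to happen? C5-C7 forms and S9-C2 forms. C7-C2 drops to a single bond, and C5-N6, drawn triple on the left, stands double on the right. The product is a five-membered ring of C5, N6, S9, C2 and C7.

The step drawn here, read from left to right, is a 1,3-dipolar cycloaddition of a nitrile sulfide to an alkene.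

The saddle point and the minima on both sides were optimised at B3LYP-D3(BJ)/def2-SVP, and every other level you meet today is a single point on those structures. So you have two questions. How high is the barrier at the level of the geometry? And what do the other levels give for the step?

Unless something else is named, an energy here is an electronic energy at B3LYP-D3(BJ)/def2-SVP in the gas phase, and a barrier is counted from the separated molecules. For this saddle point the calculation arrives at a barrier in electronic energy above the separated molecules at B3LYP-D3(BJ)/def2-SVP in the gas phase that comes to 4.0 kcal/mol.

Now the other levels, one functional after another. Your first single point brings a barrier in electronic energy above the separated molecules at B3LYP/def2-SVP//B3LYP-D3(BJ)/def2-SVP in the gas phase that comes to 10.7 kcal/mol. The next functional enters with a barrier in electronic energy above the separated molecules at M06-2X/6-31G(d)//B3LYP-D3(BJ)/def2-SVP in the gas phase that comes to 7.5 kcal/mol. On a further basis set you have a barrier in electronic energy above the separated molecules at M06-2X/6-311+G(d,p)//B3LYP-D3(BJ)/def2-SVP in the gas phase that comes to 8.5 kcal/mol. Another basis set brings a barrier in electronic energy above the separated molecules at M06-2X/def2-TZVP//B3LYP-D3(BJ)/def2-SVP in the gas phase that comes to 9.3 kcal/mol. The last functional comes with a barrier in electronic energy above the separated molecules at ωB97X-D/6-311+G(d,p)//B3LYP-D3(BJ)/def2-SVP in the gas phase that comes to 9.1 kcal/mol.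

And the reaction energies? Take them in the same order. You begin with a reaction energy of -45.3 kcal/mol in electronic energy between the separate, relaxed molecules of the two sides at B3LYP-D3(BJ)/def2-SVP in the gas phase. Next stands a reaction energy of -38.6 kcal/mol in electronic energy between the separate, relaxed molecules of the two sides at B3LYP/def2-SVP//B3LYP-D3(BJ)/def2-SVP in the gas phase. Then you read a reaction energy of -51.2 kcal/mol in electronic energy between the separate, relaxed molecules of the two sides at M06-2X/6-31G(d)//B3LYP-D3(BJ)/def2-SVP in the gas phase. After that comes a reaction energy of -48.2 kcal/mol in electronic energy between the separate, relaxed molecules of the two sides at M06-2X/6-311+G(d,p)//B3LYP-D3(BJ)/def2-SVP in the gas phase. The following entry is a reaction energy of -47.4 kcal/mol in electronic energy between the separate, relaxed molecules of the two sides at M06-2X/def2-TZVP//B3LYP-D3(BJ)/def2-SVP in the gas phase. The series closes with a reaction energy of -49.9 kcal/mol in electronic energy between the separate, relaxed molecules of the two sides at ωB97X-D/6-311+G(d,p)//B3LYP-D3(BJ)/def2-SVP in the gas phase.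

How far does each barrier lie from the one at the level of the geometry? Begin with the dispersion term: at B3LYP-D3(BJ)/def2-SVP, in electronic energy, the D3(BJ) dispersion term lowers the barrier, counted from the separated molecules, by 6.7 kcal/mol. Now the other functionals, in the order you just used. Set against B3LYP-D3(BJ)/def2-SVP, M06-2X/6-31G(d)//B3LYP-D3(BJ)/def2-SVP raises the barrier, counted from the separated molecules, by 3.5 kcal/mol, both in electronic energy in the gas phase. Then, on the next basis set, set against B3LYP-D3(BJ)/def2-SVP, M06-2X/6-311+G(d,p)//B3LYP-D3(BJ)/def2-SVP raises the barrier, counted from the separated molecules, by 4.5 kcal/mol, both in electronic energy in the gas phase. Next, set against B3LYP-D3(BJ)/def2-SVP, M06-2X/def2-TZVP//B3LYP-D3(BJ)/def2-SVP raises the barrier, counted from the separated molecules, by 5.3 kcal/mol, both in electronic energy in the gas phase. Finally, set against B3LYP-D3(BJ)/def2-SVP, ωB97X-D/6-311+G(d,p)//B3LYP-D3(BJ)/def2-SVP raises the barrier, counted from the separated molecules, by 5.1 kcal/mol, both in electronic energy in the gas phase.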